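What sits at the reacting atoms? Read it off the drawing of the step: `N[C:8](=O)[N:9](N)[O:5][CH3:1]>>N[C:8](=O)[N+:9](N)([O-:5])[CH3:1]`. Sorted by what happens to the bonds, this step stands with steps that start from one molecule, from two public data sets, recomputed at one level, in which likewise a carbon-nitrogen bond forms and a carbon-oxygen bond breaks. The class takes in which changing bonds share an atom and leaves out all else in a structure; in size the members go up to 10 non-hydrogen atoms. Now go through the reactant with me. You have a urea skeleton here: the carbonyl carbon C8 stands between two nitrogens and bears a doubly bonded oxygen. One of these nitrogens is an amino group. The other, N9, is the atom to watch, and it has three neighbours: C8, an amino group of its own, and the oxygen O5. And O5? It has two neighbours, N9 and C1, the carbon of a methyl group, which gives you a methoxy group on N9. No atom of the reactant carries a formal charge. Which bonds change, then? Compare the two sides: C1 is bonded to O5 in the reactant and to N9 in the product. C1-O5 breaks, and C1-N9 forms, in the same step. What is new in the product? N9 now has four neighbours and bears a formal positive charge, while O5, bonded to N9 alone, bears a formal negative charge. In this class one molecule passes through the saddle point; level, geometries and harmonic frequencies: B3LYP-D3(BJ)/def2-SVP, gas phase; both barriers count from the minimum at the reactant end of the path. Zero-point energy is what a molecule's vibrations keep at absolute zero; a barrier takes in its change from starting point to saddle point. This step's barrier: 74.6 kcal/mol in electronic energy, 72.4 kcal/mol with zero-point energy; the correction is -2.2 kcal/mol. 111 steps of the class are counted: their median correction is -1.9 kcal/mol, and four of five run from -2.2 kcal/mol to -1.4 kcal/mol; this step's correction lies at the lower end of that range. With 1.9 kcal/mol taken off, the electronic barrier met the barrier with zero-point energy within 0.5 kcal/mol in at least four of five counted steps; the same serves for a further step of the class. Here: 74.6 kcal/mol less 1.9 kcal/mol leaves 72.7 kcal/mol, against 72.4 kcal/mol computed: 0.3 kcal/mol apart, inside the margin.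

How often such an estimate holds was counted on some computed cases of the class; for further cases it may hold less often.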